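`COc1ccccc1[C@@:3]1(C(F)(F)F)[CH2:9][C:2](=O)[O:1]1`

What has to be made and broken among C3, O1, C2 and C9 in `COc1ccccc1[C@@:3]1(C(F)(F)F)[CH2:9][C:2](=O)[O:1]1>>COc1ccccc1[C:3](C(F)(F)F)=[O:1].O=[C:2]=[CH2:9]`?

The step drawn here, read from left to right, is a [2+2] cycloreversion of a beta-lactone to a ketene and a carbonyl compound.

Two bonds have to break, C9-C3 and O1-C2, and these two share no atom. No bond forms between atoms that are apart in the reactant. What is made lies in the two remaining ring bonds: C9-C2 rises to a double bond, and C3-O1 rises to a double bond.

The reactant is a lactone whose four-membered ring consists of C3, C9, C2 and O1. C3 is a quaternary ring carbon, drawn as a stereocentre. Besides O1 and C9 it bears a trifluoromethyl group and an aryl ring, and that aryl ring carries a methoxy group ortho to C3. C9 is a methylene group between C3 and C2. C2 is the carbonyl carbon of the lactone, bonded to C9 and O1 and double-bonded to an oxygen outside the ring. O1 is the ring oxygen, bridging C2 and C3. No hydrogen changes its place: both hydrogens of C9 stay on that atom. The methoxy group, the aryl ring and the trifluoromethyl group keep all their bonds.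

The ring is gone in the two products. The ketone `COc1ccccc1[C:3](=[O:1])C(F)(F)F` has three neighbours at C3, which is no longer a stereocentre. The ketene `[CH2:9]=[C:2]=O` has a terminal methylene at C9, and C2 bears two double bonds, one to C9 and one to its oxygen.

B3LYP-D3(BJ)/def2-SVP, gas phase, for energies, geometries and harmonic frequencies alike; in this class one molecule passes through the saddle point, and both barriers count from the reactant at its lowest located minimum. Vibrations keep half a quantum each even at absolute zero: the zero-point energy; its change on the way to the saddle point goes into the barrier. The barrier goes from 55.1 kcal/mol in electronic energy to 52.3 kcal/mol with zero-point energy: by -2.8 kcal/mol. 166 reactions counted for the class: a median correction of -3.0 kcal/mol, four in five between -3.5 kcal/mol and -2.6 kcal/mol. For a further reaction of the class: its electronic barrier less 3.0 kcal/mol, margin 0.5 kcal/mol: enough in at least four of five counted reactions. For this reaction the median correction gives 52.1 kcal/mol, the computed barrier 52.3 kcal/mol: a gap of 0.2 kcal/mol, inside the margin. B3LYP-D3(BJ)/def2-SVP puts this step's electronic barrier too low: on the same geometries ωB97M-V/def2-TZVP gives 62.8 kcal/mol.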